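Look at the two starting molecules before anything else. The first is `C[C:5](=[O:4])[CH:2]=[C:3]=[O:10]`: a methyl group sits on C5, the acyl oxygen O4 is double-bonded to C5, C2 bears one hydrogen, and C3 is the ketene carbon with O10 on its end. The second is `C[Si](C)(C)[C:6]#[CH:7]`: the trimethylsilyl group sits on C6, and C7 bears only a hydrogen. You have a chain of four atoms from O4 to C3 in one molecule and a pair of triply bonded carbons in the other.

Which ways can they join? There are two, and they differ only in how the alkyne is turned. On the substituted carbon at ketene carbon path the new bonds are C3-C6 and O4-C7, and the whole change is `C[C:5](=[O:4])[CH:2]=[C:3]=[O:10].C[Si](C)(C)[C:6]#[CH:7]>>C[Si](C)(C)[c:6]1[c:3](=[O:10])[cH:2][c:5](C)[o:4][cH:7]1`. On the substituted carbon at acyl oxygen path the new bonds are C3-C7 and O4-C6, and the product is `C[Si](C)(C)[c:6]1[o:4][c:5](C)[cH:2][c:3](=[O:10])[cH:7]1`. Either way a six-membered ring closes, with the silyl group next to the ring carbonyl in one product and next to the ring oxygen in the other.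

What would you say from the structures alone? The forecaster reasoned that the ketene carbon would be the strongly electrophilic site, so that its carbon-carbon bond should run ahead of the oxygen-carbon bond. To the forecaster, the regiochemistry should then depend on which alkyne carbon would be the better nucleophile. The forecaster argued that attack through the silicon-bearing carbon would put the developing positive charge on the neighbouring carbon, where silicon could stabilise it. It thought that the size of the silyl group might work the other way, but that the electronic effect should outweigh it. The forecaster expected that the substituted carbon at ketene carbon path would have the lower barrier.

A convention comes next: unless something else is named, an energy here is an electronic energy at ωB97M-V/def2-TZVP on geometries from B3LYP-D3(BJ)/def2-SVP in the gas phase, and a barrier is counted from the separated molecules. On the two barriers: the blind forecast that the substituted carbon at ketene carbon path would have the lower barrier does not hold: the barrier in electronic energy above the separated molecules at ωB97M-V/def2-TZVP//B3LYP-D3(BJ)/def2-SVP in the gas phase on the substituted carbon at ketene carbon path, 20.0 kcal/mol, and that on the substituted carbon at acyl oxygen path, 20.5 kcal/mol, are about the same. Put as a gap, the barrier in electronic energy above the separated molecules at ωB97M-V/def2-TZVP//B3LYP-D3(BJ)/def2-SVP in the gas phase of the substituted carbon at acyl oxygen path and that of the substituted carbon at ketene carbon path lie 0.5 kcal/mol apart, which counts as about the same. As for the fork itself, the substituted carbon at ketene carbon path and the substituted carbon at acyl oxygen path lie too close to name a winner.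

What, then, sets the two transition states apart? You need one more convention: bond orders are Wiberg bond orders in the IAO basis and charges are IAO charges, at B3LYP-D3(BJ)/def2-SVP. Where on the way do the saddle points lie? In the calculation, the transition state is early in both paths. Take the two new bonds of each path in turn. The optimised structure says that at the transition state of the substituted carbon at ketene carbon path, O4-C7 is less advanced than C3-C6. With the alkyne turned round, at the transition state of the substituted carbon at acyl oxygen path, C3-C7 is further along than O4-C6. How evenly do the bonds change? Here the paths part: the synchronicity at the transition state of the substituted carbon at acyl oxygen path, 0.49, is smaller than that at the transition state of the substituted carbon at ketene carbon path, 0.67.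

Now the charges, atom by atom. For the acyl oxygen, the charge on O4 at the transition state of the substituted carbon at acyl oxygen path, -0.47 e, is more negative than that at the transition state of the substituted carbon at ketene carbon path, -0.44 e. The alkyne carbons of one path carry -0.37 e on C6 at the transition state of the substituted carbon at ketene carbon path and -0.04 e on C7. Those of the other path carry -0.15 e on C6 at the transition state of the substituted carbon at acyl oxygen path and -0.23 e on C7. For the rest, the two paths are about the same in the mean share of their change in bond order that the two forming bonds have made and the charge on C3, all at the transition state.

What about the products? For the two rings, the reaction energy in electronic energy between the separate, relaxed molecules of the two sides at ωB97M-V/def2-TZVP//B3LYP-D3(BJ)/def2-SVP in the gas phase on the substituted carbon at acyl oxygen path, -49.1 kcal/mol, is higher than that on the substituted carbon at ketene carbon path, -52.7 kcal/mol. And how do the barriers look at the level of the geometries? There, the barrier in electronic energy above the separated molecules at B3LYP-D3(BJ)/def2-SVP in the gas phase on the substituted carbon at ketene carbon path, 11.6 kcal/mol, and that on the substituted carbon at acyl oxygen path, 11.1 kcal/mol, are about the same.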